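`CC(C)(C)[S@:4](=O)[O:5][CH2:6][C:9](CC#N)=[CH2:8]`

One group differs between the two reactions: on C9, the cyanomethyl member `C=C(CC#N)CO[S@@](=O)C(C)(C)C` carries a cyanomethyl group, and the methoxy member `C=C(CO[S@](=O)C(C)(C)C)OC` carries a methoxy group. Everything else is shared. The cyanomethyl member reacts as drawn in `CC(C)(C)[S@:4](=O)[O:5][CH2:6][C:9](CC#N)=[CH2:8]>>CC(C)(C)[S:4](=O)([CH2:8][C:9](CC#N)=[CH2:6])=[O:5]`, and the methoxy member as drawn in `CO[C:9](=[CH2:8])[CH2:6][O:5][S@:4](=O)C(C)(C)C>>CO[C:9]([CH2:8][S:4](=O)(C(C)(C)C)=[O:5])=[CH2:6]`.

Read these atom by atom. C8-S4 forms and C6-O5 breaks, while O5 stays on S4 and S4-O5 rises to a double bond. C8-C9 drops to a single bond and C9-C6 rises to a double bond, so the double bond moves across C9. The varied group therefore sits on neither end of that shift: C9 stands next to C8, where a bond forms, and next to C6, where a bond breaks. At the transition state, S4, O5, C6, C9 and C8 make up a ring of five atoms.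

What has to be known? How high is the barrier in each member, and does the group on C9 change it at all? Where do the forming and breaking bonds stand in each member at the transition state?

Energies need their terms stated: unless something else is named, an energy here is an electronic energy at ωB97M-V/def2-TZVP on geometries from B3LYP-D3(BJ)/def2-SVP in the gas phase and a barrier is counted from the reactant at its lowest located minimum. In the calculation, going from the methoxy member to the cyanomethyl member lowers the barrier in electronic energy above the reactant at its lowest located minimum at ωB97M-V/def2-TZVP//B3LYP-D3(BJ)/def2-SVP in the gas phase by 2.8 kcal/mol, from 40.2 kcal/mol to 37.4 kcal/mol.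

A gap in energy names no structure, and the transition states still have to be read. For these, a further convention is needed: by bond order is meant the Wiberg bond order in the IAO basis, by charge the IAO charge, at B3LYP-D3(BJ)/def2-SVP. Where on the path do the two saddle points stand? The transition state is central in both members. Which bond has come further in the methoxy member? At the transition state of the methoxy member, C6-O5 is further along than C8-S4. And in the cyanomethyl member? At the transition state of the cyanomethyl member, C8-S4 is less advanced than C6-O5.

Now each bond by itself. How long is the new bond C8-S4 in the two members? C8-S4 at the transition state of the cyanomethyl member, 2.53 Å, is shorter than that bond at the transition state of the methoxy member, 2.59 Å. Then the breaking bond: how far apart are C6 and O5? C6-O5 at the transition state of the methoxy member, 2.15 Å, is longer than that bond at the transition state of the cyanomethyl member, 2.07 Å.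

The two carbons at the ends of the moving double bond can be questioned the same way. What charge sits on C8? The charge on C8 at the transition state of the cyanomethyl member, -0.24 e, is more positive than that at the transition state of the methoxy member, -0.32 e. And on C6? The charge on C6 at the transition state of the cyanomethyl member, -0.12 e, is more positive than that at the transition state of the methoxy member, -0.15 e. The sulfur and its oxygen O5 come next: the two members are about the same in the charge on O5 and the charge on S4, all at the transition state.

Where does the step end? The reaction energy in electronic energy between the reactant and the product, each at its lowest located minimum at ωB97M-V/def2-TZVP//B3LYP-D3(BJ)/def2-SVP in the gas phase for the methoxy member, -11.8 kcal/mol, is lower than that for the cyanomethyl member, -10.3 kcal/mol.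

Does the C6-O5 distance at the transition state go along with the barrier here?

In this pair the lower barrier in electronic energy above the reactant at its lowest located minimum at ωB97M-V/def2-TZVP//B3LYP-D3(BJ)/def2-SVP in the gas phase goes with the shorter C6-O5 distance at the transition state.

Last comes the level on which the geometries were optimised. The barrier in electronic energy above the reactant at its lowest located minimum at B3LYP-D3(BJ)/def2-SVP in the gas phase for the methoxy member, 36.8 kcal/mol, and that for the cyanomethyl member, 36.3 kcal/mol, are about the same.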